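The drawing comes before anything else: `[O-:9][c:2]1cccc(OC)c1C(OCc1ccccc1)=O.[Br:1][CH2:5]c1ccc(cc1)F>>[CH2:5](c1ccc(F)cc1)[O:9][c:2]1cccc(OC)c1C(OCc1ccccc1)=O.[Br-:1]`. At a glance the forecaster pictured the oxygen anion O9 coming in on the benzylic carbon C5 from the side opposite the bromine. The step is an SN2 attack on an alkyl halide by an aryloxide. As drawn, O9-C5 forms and C5-Br1 breaks. O9 sits on the ring carbon C2, and the ring carbon next to C2 carries the benzyl ester group.

The forecaster reasoned that charge spread into the ring and toward the ester group would make this anion much less reactive than an alkoxide. The forecaster expected the ring beside C5 to help the attack, and it expected the para fluorine to do little. Bromide should be a good leaving group, and the step should give off energy. The ester group beside O9 should add a small penalty. The forecaster judged these points together and named one figure for the barrier. The forecaster expected O9-C5 to be long beside a finished ether bond because the step should give off energy. The forecaster expected C5-Br1 to be moderately stretched, and it reasoned that a benzylic carbon would give slightly long values on both bonds.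

How high is the step? Energies and geometries were computed with a neural network potential, OrbMol v2. Throughout, gas-phase electronic energy is meant, counted from the complex of the two partners, if nothing else is said. The computation shows a barrier that comes to 14.5 kcal/mol. The blind forecast of 11.0 kcal/mol for the barrier came out 3.5 kcal/mol too low. One starting conformer stands behind the barrier.

Take the new ether bond next. The forming bond is seen in two pictures: O9-C5 at 1.43 Å at the path's end and O9-C5 at 2.07 Å in the transition structure. The guess of 2.02 Å for O9-C5 turned out 0.05 Å too short.

Bond orders give a second look at the same picture. GFN2-xTB yielded the Wiberg bond orders and the charges. Around the oxygen the structure has an O9-C5 bond order of 0.29 at the saddle point and a C2-O9 bond order of 1.32. The bond to bromine has a C5-Br1 bond order of 0.47. What about charge between the two reactants? In the calculation, the substrate has given up charge at the transition state, and the fluorobenzyl bromide has taken up charge at the saddle point.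

That leaves the length of the bond to bromine. The computed structures give C5-Br1 of length 1.98 Å in the path's first minimum and C5-Br1 at 2.47 Å in the transition structure. The forecast of 2.33 Å for C5-Br1 lay 0.14 Å too short. The potential approximates ωB97M-V in def2-TZVPD.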